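The problem as it is set: for the fragmentation `C[CH:7](N)[O:5][CH:3]=O>>C[C:7](N)=[O:5].O=[CH2:3]`, how high does the barrier stand above the reactant, and where between the two sides does the transition state lie? The answer is wanted in the following convention. Bond orders (Wiberg, IAO basis) and IAO charges are ours, at B3LYP-D3(BJ)/def2-SVP on the geometries of the RGD1 data set. The saddle point and the energies are that set's own: electronic energies at B3LYP-D3/TZVP in the gas phase, each side as the set optimised it, each molecule on its own. The set assigned the saddle point to this reaction with a trained classifier, and it reports no path followed from it at a DFT level.

The drawn structures fix the bookkeeping. In the reactant `C[CH:7](N)[O:5][CH:3]=O`, C7 carries a methyl group, an amino group, H7 and O5, and O5 is bonded to the formyl carbon C3. In the products `C[C:7](N)=[O:5]` and `[CH2:3]=O`, the former H7 sits on C3. C3-H7 forms, C7-H7 breaks and C3-O5 breaks, while C7-O5 rises to a double bond. The reacting atoms C7, O5, C3 and H7 form a ring of four atoms at the transition state.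

From the structures alone, the forecaster reasoned that a hydrogen transfer within so small a ring should be costly. It reasoned that the amino group on C7 would make H7 hydridic and would stabilise the developing carbonyl group. The forecaster thought that C3 would accept the hydrogen readily and that O5 would be a good sink for negative charge. The barrier was therefore expected to be softened though not small. For the geometry the forecaster pictured C3-O5 as greatly stretched, and it expected H7 to sit roughly between its two carbons.

For the height, the calculation finds a 56.8 kcal/mol barrier above the reactant. On that energy: the blind forecast of 40.0 kcal/mol for the barrier lies 16.8 kcal/mol under the calculated value. The balance between the two sides is a 10.3 kcal/mol reaction energy, and the way back meets a 46.5 kcal/mol reverse barrier above the separate products.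

The optimised saddle point has 1.35 Å for C3-H7 and 1.50 Å for C7-H7 and 1.61 Å for C3-O5 at the transition state. The forecast of 1.35 Å for C7-H7 is 0.15 Å shorter than the calculated value and counts as a hit. For the carbon-oxygen distance, the forecast of 2.05 Å for C3-O5 is 0.44 Å longer than the calculated value.

The position question rests on the bond orders: on average the three forming and breaking bonds stand at 54% of their change in bond order, and the transition state is central.

The answer: a barrier of 56.8 kcal/mol above the reactant at B3LYP-D3/TZVP; a central transition state.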